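`CC1(C)C([C:1](c2cn(CCN)c3ccccc23)=[O:6])C1(C)C.[RuH:3]<-1<-2<-3<-4<-5<-6(<-[cH]7[c]1([cH]5[cH]4[c]3(C)[cH]27)C(C)C)[N](S(=O)(c1ccc(cc1)C)=O)CC[NH2:5]6`

I start with the organic partner, a ketone. Its carbon C1 holds O6, a tetramethylcyclopropyl group and a fused aromatic ring system, and the ring nitrogen of that system carries an aminoethyl chain. Here is the step. `CC1(C)C([C:1](c2cn(CCN)c3ccccc23)=[O:6])C1(C)C.[RuH:3]<-1<-2<-3<-4<-5<-6(<-[cH]7[c]1([cH]5[cH]4[c]3(C)[cH]27)C(C)C)[N](S(=O)(c1ccc(cc1)C)=O)CC[NH2:5]6>>CC1(C)C([C@@H:1](c2cn(CCN)c3ccccc23)[OH:6])C1(C)C.[Ru:3]1<-2<-3<-4<-5<-6([N](CC[NH:5]1)S(=O)(c1ccc(cc1)C)=O)<-[c]1(C(C)C)[cH]2[cH]3[c]4([cH]6[cH]51)C`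

What happens here is the reduction of a carbonyl group by a ruthenium hydride and the amine bound beside it. In the drawing C1-H3 and O6-H5 form while Ru3-H3 and N5-H5 break. The energies and coordinates were computed with a neural network potential, OrbMol v2. Arrows mark ligand atoms that lend electrons to the metal, and neighbouring carbons with arrows are held side-on as one unit. The ligands of Ru3 at the start include cymene and a tosylated ethylenediamine. I also find H3 on Ru3, and N5 on Ru3 with H5 on it. The two molecules lie together as one complex at the start and at the end. That is my whole cast.

The forecaster was given the structures, the type of step, the method and a remark on the start, and no number. The forecaster judged the carbonyl at C1 a poor hydride acceptor, reasoning that the electron-rich fused ring pushed density into it, much like a vinylogous amide, and that reduction gave up this conjugation. It expected the bulky cyclopropyl group to crowd the approach of H3, and a stabilising contact between the aromatic ring on C1 and the cymene to recover part of the cost. It reasoned that the metal hydride was strongly donating, and it pictured one concerted, asynchronous passage, with H3 well ahead while H5 stayed largely on N5 and hydrogen-bonded to O6. It took the start for a hydrogen-bonded complex, and it judged that deactivation and crowding lifted the barrier above that of an ordinary aryl ketone. It expected a mildly uphill step, the lost conjugation and the weak metal-hydride trade being only partly repaid by the hydrogen bond from the alcohol to the amido nitrogen. From that it reasoned that the saddle came somewhat late, with C1-H3 fairly advanced and Ru3-H3 stretched.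

Now the calculation. OrbMol v2 was fitted to ωB97M-V/def2-TZVPD; a small network trained at this level on like steps corrected the electronic energies. I want every energy on one scale. Gas-phase electronic energy is meant, counted from the starting form. The path passes through a saddle point 25.3 kcal/mol above the start. One arrangement and conformer of the partners was followed, and a lower one may exist. On the barrier the forecaster gave 14.0 kcal/mol, which is 11.3 kcal/mol too low. Next I take the end. The second minimum sits 15.5 kcal/mol above the first. For end minus start the forecast was 5.0 kcal/mol, 10.5 kcal/mol too low. I subtract and get a barrier of 9.8 kcal/mol for the way back. Zero-point energy is missing from the electronic energies, while a hydrogen moves in this step.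

Now I turn to the geometry. No bond lengths are given for the start and the end, as too few were checked. The hydride still bridges metal and carbon at the saddle point, nearer to carbon, while the proton is on the move. I take H3 first. At the top of the barrier C1-H3 reads 1.23 Å. The guess of 1.47 Å for C1-H3 at the saddle turned out 0.24 Å too long. Ru3-H3 is 1.94 Å at the top of the barrier. For Ru3-H3 at the saddle the guess was 1.75 Å, 0.19 Å too short. The angle Ru3-H3-C1 measures 144° at the top of the barrier. Then I follow H5. At the top of the barrier N5-H5 stands at 1.19 Å. O6-H5 is 1.32 Å at the top of the barrier. The angle N5-H5-O6 measures 162° at the top of the barrier. I check the frame around them. O6-C1 stands at 1.34 Å at the top of the barrier. Ru3-N5 is 2.09 Å at the top of the barrier. In the arrangement computed, the aromatic ring on C1 faces the ring ligand of Ru3. One last item stays on my list. A stop on the way, at an ion pair in which only the hydride has moved, is not ruled out by this method, and it would mean a second saddle point.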